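`C=[CH:1]C.C[C:9](=O)[N:3](O)O`

Here are the bonds you have to watch, C9-C1, N3-H1, C1-H1 and N3-C9, in the reaction as drawn: `C=[CH:1]C.C[C:9](=O)[N:3](O)O>>C=[C:1](C)[C:9](C)=O.O[NH:3]O`. A class here gathers steps in which the same bonds change; in this step a carbon-carbon bond forms, a hydrogen-nitrogen bond forms, a carbon-hydrogen bond breaks and a carbon-nitrogen bond breaks; its fellow members are steps that start from two molecules, from a public data set, recomputed here. In the steps of one class the same bonds change and the same ones share an atom; the members have at most 10 non-hydrogen atoms.

What are the two molecules? One is propene, `C=[CH:1]C`, and its central carbon C1 carries H1, a methyl group and the double bond to a methylene end. The other is `C[C:9](=O)[N:3](O)O`, with C9 as a carbonyl carbon: C9 bears a methyl group and the carbonyl oxygen, and its remaining bond runs to N3. What does N3 carry beyond C9? Two hydroxyl groups. Now read the changes in pairs. C1-H1 breaks and N3-H1 forms: H1 changes partner from C1 to N3. N3-C9 breaks and C9-C1 forms: C9 changes partner from N3 to C1. How do the reacting atoms stand at the saddle point? C1, H1, N3 and C9 form a ring of four atoms there. And what do you have at the end? You have the ketone `C=[C:1](C)[C:9](C)=O`, where C1 bears the acetyl group in place of H1, and `O[NH:3]O`, where N3 bears the former H1 and the two hydroxyl groups.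

On geometries from B3LYP-D3(BJ)/def2-SVP throughout: electronic energies in the gas phase, with barriers from the separated molecules. Between M06-2X/def2-TZVP and ωB97M-V/def2-TZVP this step's barrier moves by +0.4 kcal/mol: from 62.4 kcal/mol to 62.8 kcal/mol. Its class, 130 steps computed alike, has a median of 0.0 kcal/mol for that change, with eight of ten from -0.9 kcal/mol to +0.5 kcal/mol: this step lies inside that span. In the median the class hardly moves, by 0.0 kcal/mol: what matters is the allowance; for a next step of this class computed alike, add the class's median to its barrier at M06-2X/def2-TZVP and allow 0.9 kcal/mol either way for the barrier at ωB97M-V/def2-TZVP: the sum lay that near in eight of ten or more of the steps counted. This step's own barriers, 62.4 kcal/mol at M06-2X/def2-TZVP and 62.8 kcal/mol at ωB97M-V/def2-TZVP, differ by 0.4 kcal/mol; with the median added the sum reads 62.4 kcal/mol and misses by 0.4 kcal/mol: within the allowance. The 130 steps counted include this step.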